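In `O=[C:6]1[CH2:3][C@@H:1](c2ccccn2)[O:7]1>>O=[C:6]=[O:7].c1ccc([CH:1]=[CH2:3])nc1`, what has to happen at C3-C6, C1-O7, C3-C1 and O7-C6?

The step drawn here, read from left to right, is a loss of carbon dioxide from a beta-lactone ([2+2] cycloreversion to an alkene).

What does the left side hold? It holds one molecule, built on a four-membered ring of three carbons and one oxygen. C6 is the carbonyl carbon of the cyclic ester: it bears a doubly bonded oxygen outside the ring, and its ring partners are C3 and O7. C3 is a methylene carbon with two hydrogens. C1 bears one hydrogen and a pyridine ring, joined through the carbon next to the ring nitrogen, and it is a stereocentre as drawn.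

What stands on the right side? There are two molecules. One is carbon dioxide, with C6 at its centre, between O7 and the carbonyl oxygen of the left side. The other is a pyridine with a vinyl group at that same ring position; C1 is the vinyl carbon attached to the ring, C3 the methylene end, and this molecule has no stereocentre.

Which bonds are gone, and which have changed? C3-C6 breaks and C1-O7 breaks. C3-C1 rises to a double bond. O7-C6 rises to a double bond.

Electronic energies in the gas phase are used throughout; reaction energies are differences between the separate, relaxed molecules of the two sides; one set of geometries, optimised at B3LYP-D3(BJ)/def2-SVP, serves both levels.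

For this step the calculation gives a reaction energy of -11.3 kcal/mol at B3LYP-D3(BJ)/def2-SVP and of -9.3 kcal/mol at ωB97M-V/def2-TZVP; that is a shift of +2.0 kcal/mol.

For this class (172 counted steps), shifts run from +0.3 kcal/mol to +1.7 kcal/mol in eight cases of ten, with a median of +1.2 kcal/mol; this step is among those counted and lies over that span.

As to a further step of the class, add 1.2 kcal/mol to its reaction energy at B3LYP-D3(BJ)/def2-SVP to estimate the one at ωB97M-V/def2-TZVP; the margin is 0.9 kcal/mol, that span's farthest reach from its median; the margin tells how well the one level can stand in for the other in this class, not how accurate either is.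

On this step: -11.3 kcal/mol plus 1.2 kcal/mol gives -10.1 kcal/mol; the value computed at ωB97M-V/def2-TZVP is -9.3 kcal/mol; 0.8 kcal/mol apart, inside the margin; a step beyond the span's end nearer the median can still lie inside the margin, which is the span's longer side.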